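Start with the drawing, and with the groups on the reacting atoms: `CC[N-:1]/[N+:3](C)=[N:5]/C.FC(F)[C:8]#[CH:2]>>CC[N:1]1[N:3](C)[N:5](C)[CH:2]=[C:8]1C(F)F`. The step drawn here, read from left to right, is a 1,3-dipolar cycloaddition of an azimine to an alkyne. What sits at the two ends of the azimine `CC[N-:1]/[N+:3](C)=[N:5]/C`? N1 carries an ethyl group and the formal negative charge. N5, at the other end, carries a methyl group and is joined by a double bond to the central nitrogen N3, which has a methyl group of its own and the formal positive charge. And the alkyne `[CH:2]#[C:8]C(F)F`? You see a triple bond between C2 and C8: C2 is the terminal carbon with its one hydrogen, and C8 bears a difluoromethyl group. Now turn to the right-hand side, `CC[N:1]1[C:8](C(F)F)=[CH:2][N:5](C)[N:3]1C`, a molecule with no formal charges and a five-membered ring of three nitrogens and two carbons. Which bonds are new? There are two: N5-C2 forms, joining the methyl-bearing nitrogen to the hydrogen-bearing carbon, and N1-C8 forms, joining the ethyl-bearing nitrogen to the carbon with the difluoromethyl group. Which bonds are gone? None is gone outright: N5-N3 drops to a single bond, and C2-C8 is a double bond in the product. The energies are electronic, in the gas phase; each reaction energy is taken between the separate, relaxed molecules of the two sides; both levels are run on one set of geometries, from B3LYP-D3(BJ)/def2-SVP. The reaction energy of this step is -57.2 kcal/mol at M06-2X/def2-TZVP, -59.3 kcal/mol at ωB97M-V/def2-TZVP; the shift is -2.1 kcal/mol. In this class, with 413 steps counted, shifts run from -3.7 kcal/mol to -1.8 kcal/mol in eight cases of ten, with a median of -2.8 kcal/mol; this step, one of those counted, lies inside that span. On a further step of the class, its reaction energy at M06-2X/def2-TZVP less 2.8 kcal/mol stands for the one at ωB97M-V/def2-TZVP, usually to within 1.0 kcal/mol, as far as that span reaches from the median; the margin tells how well the one level can stand in for the other in this class, not how accurate either is. Worked on this step, -57.2 kcal/mol less 2.8 kcal/mol makes -60.0 kcal/mol; the calculation at ωB97M-V/def2-TZVP has -59.3 kcal/mol, a gap of 0.7 kcal/mol, inside the margin.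

How often such an estimate holds was counted on some computed cases of the class; for further cases it may hold less often.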